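How do I read this step off its structures: what is lost, what is new, and between which atoms?

Look first at what sits on the reacting atoms in the drawing: `N#Cc1ccc([C@@:1]23[CH:6]=[CH:8][C@@H:5]([CH:11]=[CH:10]2)[CH2:3][CH2:7]3)cc1>>N#Cc1ccc(-[c:1]2[cH:6][cH:8][cH:5][cH:11][cH:10]2)cc1.[CH2:3]=[CH2:7]`.

As drawn, from left to right, this step is a retro-Diels-Alder loss of an alkene from a bicyclooctadiene to an arene.

The left side is one molecule, `N#Cc1ccc([C@:1]23[CH:10]=[CH:11][C@H:5]([CH:8]=[CH:6]2)[CH2:3][CH2:7]3)cc1`, a bicyclic compound with two bridgehead carbons, C1 and C5, linked by three two-carbon bridges. C1 carries a para-cyanophenyl group and no hydrogen, while C5 carries one hydrogen. One bridge is saturated: C3 and C7 are methylene carbons, with C3 bonded to C5 and C7 bonded to C1. The two other bridges are unsaturated. In one, C6 is bonded to C1 and C8 to C5; in the other, C10 is bonded to C1 and C11 to C5. Each of these four carbons carries one hydrogen, and C6-C8 and C11-C10 are drawn as double bonds.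

The right side holds two molecules. One is `N#Cc1ccc(-c2ccccc2)cc1`, a biphenyl with a cyano group at a para position, and the other is ethene, `C=C`.

Two bonds break: C1-C7 and C5-C3. C3-C7 rises to a double bond, and that is the double bond of ethene. C1-C6, C1-C10, C8-C5 and C5-C11 gain double-bond character. These four bonds and C6-C8 and C11-C10 are the six bonds of the new benzene ring.

The geometries come from B3LYP-D3(BJ)/def2-SVP and stay the same at both levels; reaction energies are differences between the separate, relaxed molecules of the two sides; the comparison is of electronic energies in the gas phase.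

For this step the calculation gives a reaction energy of -7.1 kcal/mol at B3LYP-D3(BJ)/def2-SVP and of -13.0 kcal/mol at B3LYP-D3(BJ)/def2-TZVP, a shift of -5.9 kcal/mol.

Among the 149 steps counted for this class, the median shift is -6.1 kcal/mol, with eight of ten between -6.6 kcal/mol and -5.8 kcal/mol; among those counted, this step lies inside that span.

As to a further step of the class, take 6.1 kcal/mol off its reaction energy at B3LYP-D3(BJ)/def2-SVP to estimate the one at B3LYP-D3(BJ)/def2-TZVP, allowing 0.5 kcal/mol, that span's farthest reach from its median; what the margin covers is the shift's spread among the counted steps, not the error of either level.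

For this step the rule yields -7.1 kcal/mol less 6.1 kcal/mol, that is -13.2 kcal/mol; the calculation at B3LYP-D3(BJ)/def2-TZVP has -13.0 kcal/mol, a gap of 0.2 kcal/mol, inside the margin. B3LYP-D3(BJ)/def2-TZVP puts this step's reaction energy too low: on the same geometries ωB97M-V/def2-TZVP gives -1.7 kcal/mol.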